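Three bonds change in `C[N+:5](C)([O-:3])[CH2:1][CH2:2]C=O>>C[N:5](C)[OH:3].O=C[CH:2]=[CH2:1]`: H2-O3 forms, while H2-C2 and C1-N5 break. As drawn, from left to right, this step is a Cope elimination. The reactant `C[N+:5](C)([O-:3])[CH2:1][CH2:2]C=O` is an amine oxide. Its nitrogen N5 carries a formal positive charge and bears two methyl groups, the oxygen O3 with its formal negative charge, and the methylene carbon C1. C1 is joined to C2, a further methylene carbon, which bears H2, one other hydrogen and a formyl group. H2 and O3 stand in the same molecule, with C2, C1 and N5 between them. Two molecules result: `C[N:5](C)[OH:3]`, dimethylhydroxylamine, in which O3 now bears the former H2 and N5 is a neutral nitrogen, and `[CH2:1]=[CH:2]C=O`, propenal, in which C2-C1 rises to a double bond. On geometries from B3LYP-D3(BJ)/def2-SVP throughout: electronic energies in the gas phase, with barriers from the reactant at its lowest located minimum. This step's barrier reads 6.1 kcal/mol at B3LYP-D3(BJ)/def2-SVP and 9.2 kcal/mol at B3LYP-D3(BJ)/def2-TZVP, a move by +3.1 kcal/mol. The 58 steps of its class computed alike show +2.9 kcal/mol in the median for that change, eight of ten between +1.7 kcal/mol and +3.7 kcal/mol: this step lies inside that span. The barrier at B3LYP-D3(BJ)/def2-SVP with the class's median added came within 1.2 kcal/mol of the barrier at B3LYP-D3(BJ)/def2-TZVP in eight of ten or more of these steps: allow for as much on a next step of the class. This step itself: 6.1 kcal/mol at B3LYP-D3(BJ)/def2-SVP against 9.2 kcal/mol at B3LYP-D3(BJ)/def2-TZVP, 3.1 kcal/mol apart; with the median added 9.0 kcal/mol, 0.2 kcal/mol apart: within the allowance. This step is itself among the 58 steps counted.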